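`[H]/[O+:3]=[C-:2]\[CH:9]=[C:6](\C)[CH:5]1N[CH2:8]1`

Notes to self on this ring expansion. One bond has to be made, C8-C2 forms, and one has to go, C8-C5 breaks. The starting material is `[H]/[O+:3]=[C-:2]\[CH:9]=[C:6](\C)[CH:5]1N[CH2:8]1`: a three-membered ring holding C5, a nitrogen and the methylene C8, hung on C6, which carries a methyl group and is drawn double-bonded to C9. C9 is joined to C2, the carbon with the formal negative charge, and C2 is drawn double-bonded to O3, which bears the hydrogen and the formal positive charge. The product is `C[C:6]1=[CH:5]N[CH2:8][C:2]([OH:3])=[CH:9]1`, a six-membered ring with a plain hydroxyl group on C2.

Reading the two drawings side by side: C2-O3 drops to a single bond, C2-C9 rises to a double bond, C6-C9 drops to a single bond, C6-C5 rises to a double bond. So C8 leaves C5 and lands on C2, and the formal charges vanish. At the saddle point the reacting atoms form a ring of five: C8, C2, C9, C6, C5.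

The saddle point and the minima on both sides were optimised at B3LYP-D3(BJ)/def2-SVP; the other levels are single points on those geometries. Open questions for later: how high is the barrier at each level, what does each level give for the reaction energy, and how far does the barrier move when the level is changed?

Convention for what comes next: the level is B3LYP-D3(BJ)/def2-SVP in the gas phase and the energies are given in electronic energy, unless something else is named; a barrier is counted from the minimum at the reactant end of the path.

Barriers, taken level by level: the barrier in electronic energy above the minimum at the reactant end of the path in the gas phase, always with the saddle point and the minima on both sides as optimised at B3LYP-D3(BJ)/def2-SVP, comes to 36.2 kcal/mol at B3LYP-D3(BJ)/def2-SVP, 36.8 kcal/mol at B3LYP/def2-SVP and 40.1 kcal/mol at ωB97M-V/def2-TZVP.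

Now the reaction energies. At the geometry's own level the step comes with a -75.1 kcal/mol reaction energy in electronic energy between the minima at the two ends of the path at B3LYP-D3(BJ)/def2-SVP in the gas phase. The next level returns a -74.0 kcal/mol reaction energy in electronic energy between the minima at the two ends of the path at B3LYP/def2-SVP//B3LYP-D3(BJ)/def2-SVP in the gas phase. The third one yields a -69.4 kcal/mol reaction energy in electronic energy between the minima at the two ends of the path at ωB97M-V/def2-TZVP//B3LYP-D3(BJ)/def2-SVP in the gas phase.

Finally the shifts against the geometry's own level, same order. Going from B3LYP-D3(BJ)/def2-SVP to B3LYP/def2-SVP//B3LYP-D3(BJ)/def2-SVP, in electronic energy in the gas phase, moves the barrier, counted from the minimum at the reactant end of the path, by 0.6 kcal/mol, which counts as about the same. Going from B3LYP-D3(BJ)/def2-SVP to ωB97M-V/def2-TZVP//B3LYP-D3(BJ)/def2-SVP, in electronic energy in the gas phase, raises the barrier, counted from the minimum at the reactant end of the path, by 3.9 kcal/mol.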